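Start with the groups on the reacting atoms, as drawn: `N#Cc1ccc(/[N:6]=[CH:8]/[CH:4]=[N+:3]=[N-:1])cc1>>N#Cc1ccc(-[n:6]2[cH:8][cH:4][n:3][n:1]2)cc1`. As drawn, from left to right, this step is a ring closure of an alpha-diazoimine to a 1,2,3-triazole.

The reactant is an open chain of five heavy atoms: N6, C8, C4, N3, N1. N6 is the imine nitrogen. It carries the para-cyanophenyl ring and a double bond to C8. C8 bears one hydrogen and a single bond to C4. C4 is the diazo carbon, with one hydrogen and a double bond to N3. N3 holds the formal plus charge and a double bond to N1. N1 is the end of the chain, with the formal minus charge and no substituent. The two chain ends, N6 and N1, are the atoms that join: N6-N1 is the one new bond drawn. C8-C4 rises to a double bond, and N6-C8 and C4-N3 drop to single bonds. New in the product is a five-membered ring of three nitrogens and two carbons, with no formal charges. N6 now bears the aryl group, C8 and N1, and N1 now stands between N6 and N3.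

One level throughout, B3LYP-D3(BJ)/def2-SVP, gas phase, geometries and harmonic frequencies included; in this class one molecule passes through the saddle point; each barrier is taken from the minimum at the reactant end of the path. The zero-point energy is the vibrational energy left at absolute zero; the saddle point's share less the starting point's is added to the electronic barrier. In electronic energy the barrier is 7.7 kcal/mol, with zero-point energy 7.6 kcal/mol: this step's correction comes to -0.1 kcal/mol. Counted over 38 of the class's steps, the correction has a median of -0.2 kcal/mol; the middle four fifths reach from -0.3 kcal/mol to -0.1 kcal/mol; the step told here lies at the upper end of that range. A margin of 0.1 kcal/mol around the electronic barrier less 0.2 kcal/mol took in at least four in five of these steps: keep it for a further step. For this step the median correction gives 7.5 kcal/mol, the computed barrier 7.6 kcal/mol: a gap of 0.1 kcal/mol, inside the margin.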